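The bonds to be made and broken stand in the drawing itself: `[CH2:1]=[O+:3][O-:9].CC(=O)/[CH:8]=[CH:2]/Cl>>CC(=O)[C@H:8]1[CH2:1][O:3][O:9][C@@H:2]1Cl`. As drawn, from left to right, this step is a 1,3-dipolar cycloaddition of a carbonyl oxide to an alkene. The carbonyl oxide `[CH2:1]=[O+:3][O-:9]` offers a chain of three atoms: the methylene carbon C1, the middle atom O3 with a positive formal charge, and the terminal atom O9 with a negative formal charge. Its partner `CC(=O)/[CH:8]=[CH:2]/Cl` is an alkene with the double bond C8-C2; C8 carries an acetyl group and C2 a chlorine atom, and these two groups stand trans across that bond. The product `CC(=O)[C@H:8]1[CH2:1][O:3][O:9][C@@H:2]1Cl` is a neutral cyclic peroxide with a five-membered ring. C1-C8 forms, joining the methylene carbon to the carbon that bears the acetyl group. O9-C2 forms, joining the terminal oxygen to the carbon that bears the chlorine atom. C1-O3 drops to a single bond, and C8-C2 drops to a single bond. No bond is lost outright, and the formal charges on O3 and O9 are gone. C8 and C2 are drawn as stereocentres in the product. The class is one in which two molecules become one; for both reaction energies the reactant side's energy is taken off the product side's: a difference between the separate, relaxed molecules of the two sides; the geometries, the harmonic frequencies and the energies all come from one level, B3LYP-D3(BJ)/def2-SVP in the gas phase. This step's reaction energy is -66.8 kcal/mol in electronic energy and -61.8 kcal/mol with zero-point energy: a correction of +5.0 kcal/mol. The correction is a change in zero-point energy, the energy that every vibration keeps even at absolute zero: two molecules end as one, so free motion has turned into further vibrations, and the product side holds more zero-point energy. Whatever the class, over 22,029 computed steps in which two molecules become one, the largest with 28 non-hydrogen atoms, the corrections have their median at +4.5 kcal/mol; +3.4 kcal/mol to +5.6 kcal/mol holds four in five; a step of an unknown class can go by this: add 4.5 kcal/mol to its electronic reaction energy, give or take 1.1 kcal/mol. That count is mostly of cycloadditions, though, and a whole class of any kind can lie outside its margin. +5.1 kcal/mol is the median correction of 241 counted steps of this one class; four in five of them lie from +4.5 kcal/mol to +5.5 kcal/mol; this step's own correction lies inside that range. With the class known, add 5.1 kcal/mol to a further step's electronic reaction energy to get the one with zero-point energy, with a margin of 0.6 kcal/mol (how far that range reaches from its median); what the margin covers is the correction's spread, not the error of a reaction energy. On this step, by the count of molecules alone, -66.8 kcal/mol plus 4.5 kcal/mol gives -62.3 kcal/mol, 0.5 kcal/mol from the computed -61.8 kcal/mol: inside the count's margin of 1.1 kcal/mol. With the class's median instead, -66.8 kcal/mol plus 5.1 kcal/mol makes -61.7 kcal/mol, 0.1 kcal/mol away from the computed -61.8 kcal/mol, inside the class's margin of 0.6 kcal/mol; on this step the class's rule is the closer of the two.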